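`[CH:9]#[N+:5][O-:1].[CH2:4]=[S:3]>>[CH:9]1=[N:5][O:1][CH2:4][S:3]1`

`[CH:9]#[N+:5][O-:1].c1coc([CH:4]=[S:3])n1>>c1coc([C@@H:4]2[O:1][N:5]=[CH:9][S:3]2)n1`

The two reactions drawn here belong to one class: read from left to right, each is a 1,3-dipolar cycloaddition of a nitrile oxide to a thiocarbonyl group.

One hydrogen on C4 of the thiocarbonyl partner is swapped for an oxazol-2-yl group, and that is the single change between the two drawings. In the hydrogen member, the partner is thioformaldehyde, with two hydrogens on C4. In the oxazol-2-yl member, the partner is a thioaldehyde: C4 carries one hydrogen and the five-membered oxazole ring, joined through the ring carbon that lies between its oxygen and its nitrogen. The other reactant is the same in both, the parent nitrile oxide: an open chain of C9, N5 and O1, with one hydrogen on C9, a triple bond C9-N5, a positive charge on N5 and a negative charge on O1. For both members, two bonds form: C9-S3 joins the carbon end of the nitrile oxide to sulfur, and O1-C4 joins its oxygen end to the thiocarbonyl carbon. S3-C4 drops to a single bond and C9-N5 drops to a double bond. The drawings show no bond breaking outright. The oxazol-2-yl group sits directly on C4, an atom that gains a bond. Each product is a ring of five atoms, running O1, C4, S3, C9, N5 and back to O1. In the product of the oxazol-2-yl member, C4 is a stereocentre and carries the intact oxazole ring.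

Two barriers that lie 1.0 kcal/mol or less apart count as too close to call; the energies at both levels rest on the geometries optimised at B3LYP-D3(BJ)/def2-SVP; a barrier means, for both members, the height above the separated molecules; the numbers compared are electronic energies in the gas phase. The hydrogen member comes to a barrier of 4.9 kcal/mol at M06-2X/def2-TZVP, the oxazol-2-yl member to one of 6.9 kcal/mol: the hydrogen member has the lower one, by 2.0 kcal/mol. The hydrogen member's barrier stands at 3.4 kcal/mol and the oxazol-2-yl member's at 5.2 kcal/mol at ωB97M-V/def2-TZVP; between the two lies a gap of 1.8 kcal/mol, the hydrogen member being the lower. The change from M06-2X/def2-TZVP to ωB97M-V/def2-TZVP moves the hydrogen member's barrier by -1.5 kcal/mol and the oxazol-2-yl member's by -1.7 kcal/mol; with its sign, as the oxazol-2-yl member's barrier less the hydrogen member's, the gap reads +2.0 kcal/mol and then +1.8 kcal/mol: a move of 0.2 kcal/mol. For the 50 pairs counted in this class, which 46 reactions make up, the same change of level moves a barrier by 2.2 kcal/mol in the median and a pair's gap by 0.3 kcal/mol, sizes without sign; eight of ten gaps move by 0.7 kcal/mol or less; of the 31 pairs whose gap is called at M06-2X/def2-TZVP, the order is kept at ωB97M-V/def2-TZVP by 31, turned round by none and too close to call for none; this pair is one of those counted. When a further pair of the class is taken up, the gap at ωB97M-V/def2-TZVP is estimated as the gap at M06-2X/def2-TZVP, plus or minus 0.7 kcal/mol in eight cases of ten; a barrier by itself moves by 2.2 kcal/mol in the median, at least twice as far as a gap (0.3 kcal/mol); the 0.7 kcal/mol comes from the spread of the gaps' moves and holds nothing of the error of either level. This pair's own move of the gap, 0.2 kcal/mol, lies within the 0.7 kcal/mol of eight in ten; the order of the two holds, with the hydrogen member the lower at M06-2X/def2-TZVP as at ωB97M-V/def2-TZVP.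

How often such an estimate holds was counted on some computed cases of the class; for further cases it may hold less often.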